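Look at the groups on the reacting atoms in the reaction as drawn: `C1CC1[CH2:6][OH:7].C[CH:2]=[O:3]>>C1CC1[CH:6]=[O:7].C[CH2:2][OH:3]`. The step drawn here, read from left to right, is an uncatalysed transfer of two hydrogens from an alcohol to a carbonyl group.

What sits on the alcohol side? You have cyclopropylmethanol, `C1CC1[CH2:6][OH:7]`. Its carbinol carbon, C6, carries a cyclopropyl ring, the oxygen O7 and two hydrogens, of which H6 is the one that moves, and O7 carries H7. Count the ring in that molecule: three carbons. And the carbonyl side? That is acetaldehyde, `C[CH:2]=[O:3]`. C2 carries a methyl group and one hydrogen, and a double bond joins it to O3, which carries nothing else. Put the two carbons side by side: C6 and C2 each have one carbon substituent, the ring on one and the methyl group on the other. Both molecules are neutral as drawn.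

Which bonds have to change? Two break and two form, every one of them to H6 or H7. H6 goes from carbon to carbon: the H6-C6 bond breaks and the H6-C2 bond forms. H7 goes from oxygen to oxygen: the O7-H7 bond breaks and the H7-O3 bond forms. What of the carbon-oxygen bond in each molecule? C6-O7 rises to a double bond, and C2-O3 drops to a single bond. No bond of the ring stands among the changes, and none of the methyl group.

And the products? One is cyclopropanecarbaldehyde, `C1CC1[CH:6]=[O:7]`, where C6 now bears the ring, one hydrogen and the double bond to O7. The other is ethanol, `C[CH2:2][OH:3]`, where C2 now bears the methyl group, two hydrogens and O3, and O3 bears the former H7.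

The geometries come from B3LYP-D3(BJ)/def2-SVP; the barriers, electronic energies in the gas phase, count from the separated molecules. Between B3LYP-D3(BJ)/def2-SVP and ωB97M-V/def2-TZVP this step's barrier moves by +8.7 kcal/mol: from 20.2 kcal/mol to 28.9 kcal/mol. The 92 steps of its class computed alike show +9.1 kcal/mol in the median for that change, eight of ten between +8.6 kcal/mol and +9.9 kcal/mol: this step lies inside that span. A next step of this class computed alike: its barrier at B3LYP-D3(BJ)/def2-SVP plus the class's median, give or take 0.8 kcal/mol, is what to expect at ωB97M-V/def2-TZVP: it held in eight of ten or more of these steps. For this step the sum is 29.3 kcal/mol and the barrier at ωB97M-V/def2-TZVP 28.9 kcal/mol: 0.4 kcal/mol apart, within the allowance; taken as it is, the barrier at B3LYP-D3(BJ)/def2-SVP misses that at ωB97M-V/def2-TZVP by 8.7 kcal/mol; this step is itself among the 92 steps counted.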